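The reaction as drawn is `C[S@@:5]([CH2:6][C:8](c1ccc(Br)cc1)=[CH2:4])=[O:3]>>C[S:5][O:3][CH2:4][C:8](c1ccc(Br)cc1)=[CH2:6]`. On the left, S5 carries a methyl group and the oxygen O3, and its third neighbour is the methylene carbon C6. C6 is bonded to C8, which bears a bromophenyl ring and is double-bonded to the terminal methylene carbon C4. On the right, O3 is bonded to S5 and C4, and C6 is now the terminal methylene carbon. The methyl group on S5 and the bromophenyl ring on C8 appear on both sides with their attachments unchanged.

The step drawn here, read from left to right, is a [2,3]-sigmatropic rearrangement of an allylic sulfoxide or selenoxide (the Mislow-Evans type).

Reading the two drawings against each other, C4-O3 forms and C6-S5 breaks in the same step. C8-C6 rises to a double bond, C4-C8 drops to a single bond, and S5-O3 drops to a single bond. S5, O3, C4, C8 and C6 make up the ring of five atoms at the transition state.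

From these structures one would expect bond breaking and bond forming to occur together, with no charged or radical intermediate on the way. The forecaster reasoned, mistakenly, that the strongly polarized sulfur-oxygen bond of the sulfoxide was by itself worth more than the weaker single bond of the sulfenate plus the new carbon-oxygen bond; the carbon-sulfur bond that breaks must also be counted on the sulfoxide's side. On the forecaster's reasoning, the rearrangement should be uphill in electronic energy, and the reverse direction should be the easier one.

How high is the saddle point? The setting, unless another is named: electronic energy, ωB97M-V/def2-TZVP//B3LYP-D3(BJ)/def2-SVP, the gas phase, with a barrier measured from the reactant at its lowest located minimum. The calculation gives a barrier of 26.7 kcal/mol at ωB97M-V/def2-TZVP//B3LYP-D3(BJ)/def2-SVP in the gas phase, in electronic energy, above the reactant at its lowest located minimum. The blind forecast of 22.0 kcal/mol for the barrier in electronic energy above the reactant at its lowest located minimum at ωB97M-V/def2-TZVP//B3LYP-D3(BJ)/def2-SVP in the gas phase lies 4.7 kcal/mol under the calculated value.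

What becomes of that number as the kind of energy changes? With zero-point energy included, the climb comes to a barrier of 25.8 kcal/mol at ωB97M-V/def2-TZVP//B3LYP-D3(BJ)/def2-SVP in the gas phase, in electronic energy with zero-point energy, above the reactant at its lowest located minimum.

The enthalpy of activation is the difference in enthalpy between the transition state and the reactant, that is, the electronic energy difference corrected for zero-point and thermal energy.

The step has a barrier of 25.6 kcal/mol at ωB97M-V/def2-TZVP//B3LYP-D3(BJ)/def2-SVP in the gas phase, in enthalpy, above the reactant at its lowest located minimum. Going from electronic energy to enthalpy at B3LYP-D3(BJ)/def2-SVP in the gas phase lowers the barrier, counted from the reactant at its lowest located minimum, by 1.1 kcal/mol.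

Free energy comes next, with a barrier of 26.1 kcal/mol at ωB97M-V/def2-TZVP//B3LYP-D3(BJ)/def2-SVP in the gas phase, in free energy (harmonic, 1 atm), above the reactant at its lowest located minimum. Going from electronic energy to free energy (harmonic, 1 atm) at B3LYP-D3(BJ)/def2-SVP in the gas phase moves the barrier, counted from the reactant at its lowest located minimum, by 0.6 kcal/mol: the two values count as about the same. The treatment of the low modes gives a barrier of 26.1 kcal/mol at ωB97M-V/def2-TZVP//B3LYP-D3(BJ)/def2-SVP in the gas phase, in free energy (low modes after Grimme, 1 atm), above the reactant at its lowest located minimum. The change of standard state gives a barrier of 26.1 kcal/mol at ωB97M-V/def2-TZVP//B3LYP-D3(BJ)/def2-SVP in the gas phase, in free energy (harmonic, 1 M), above the reactant at its lowest located minimum, and for the Grimme treatment a barrier of 26.1 kcal/mol at ωB97M-V/def2-TZVP//B3LYP-D3(BJ)/def2-SVP in the gas phase, in free energy (low modes after Grimme, 1 M), above the reactant at its lowest located minimum.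

Where does the step lead? The geometry method gives a reaction energy of -10.2 kcal/mol at B3LYP-D3(BJ)/def2-SVP in the gas phase, in electronic energy, between the minima at the two ends of the path. The path has a reaction energy of 1.0 kcal/mol at ωB97M-V/def2-TZVP//B3LYP-D3(BJ)/def2-SVP in the gas phase, in electronic energy, between the minima at the two ends of the path. The rearrangement has a reaction energy of 1.6 kcal/mol at ωB97M-V/def2-TZVP//B3LYP-D3(BJ)/def2-SVP in the gas phase, in electronic energy, between the reactant and the product, each at its lowest located minimum. The blind forecast of 6.0 kcal/mol for the reaction energy in electronic energy between the reactant and the product, each at its lowest located minimum at ωB97M-V/def2-TZVP//B3LYP-D3(BJ)/def2-SVP in the gas phase lies 4.4 kcal/mol over the calculated value.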